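On seeing the two structures, the forecaster reasoned that one neutral molecule would reorganise through a ring of six atoms. Here are those structures, joined by the arrow: `C[C:8](=[CH2:6])[O:5][CH2:1]/[CH:7]=[CH:4]/c1cc(F)cc(F)c1>>C[C:8]([CH2:6][C@@H:4](c1cc(F)cc(F)c1)[CH:7]=[CH2:1])=[O:5]`. The step drawn here, read from left to right, is a Claisen-type [3,3]-sigmatropic rearrangement of an allyl vinyl or allyl aryl ether, sulfide or amine.

What can be read off the drawing? In the reactant, O5 links C8 to C1. C8 carries a methyl group and a double bond to C6. C1 is joined to C7, and C7 is double-bonded to C4, which bears the difluorophenyl ring. The reacting atoms run C6, C8, O5, C1, C7, C4 around the ring. Across it, C6-C4 forms and O5-C1 breaks. C8-O5 rises to a double bond, and C1-C7 rises to a double bond. C6-C8 drops to a single bond, and C7-C4 drops to a single bond. The product is a ketone at C8 with a vinyl group on C4. The saddle point of this path has the shape called boat: the six atoms of the ring lie roughly as in the boat form of cyclohexane, not as in its chair form.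

What should such a path cost? The forecaster reasoned that a boat should cost more than a chair. It thought that eclipsing along the forming bond would add to the cost, and it thought that the two ends of the array would repel each other. It judged that the chair path of a plain allyl vinyl ether would be the point to count up from. How long should the two changing bonds be at the saddle point? The forecaster expected the carbon-oxygen bond to be stretched, and it expected the forming carbon-carbon bond to be still long. And the look of the whole? The forecaster judged the transition state to be central.

Every energy below rests on one convention: unless something else is named, barriers are counted from the minimum at the reactant end of the path and given in free energy (harmonic, 1 M), in the gas phase, at ωB97M-V/def2-TZVP//B3LYP-D3(BJ)/def2-SVP. How high is the climb? The calculation arrives at a barrier of 34.5 kcal/mol at ωB97M-V/def2-TZVP//B3LYP-D3(BJ)/def2-SVP in the gas phase, in free energy (harmonic, 1 M), above the minimum at the reactant end of the path. The blind forecast of 33.0 kcal/mol for the barrier in free energy (harmonic, 1 M) above the minimum at the reactant end of the path at ωB97M-V/def2-TZVP//B3LYP-D3(BJ)/def2-SVP in the gas phase lies 1.5 kcal/mol under the calculated value and counts as a hit. What separates the two ends? Next comes a reaction energy of -14.7 kcal/mol at ωB97M-V/def2-TZVP//B3LYP-D3(BJ)/def2-SVP in the gas phase, in free energy (harmonic, 1 M), between the minima at the two ends of the path. What form does the route between them take? The path runs in one stage.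

A stretch means little without its starting point. The optimised structures have O5-C1 measuring 1.42 Å at the reactant end of the path and then O5-C1 measuring 2.00 Å at the transition state. The forecast of 1.95 Å for O5-C1 is 0.05 Å shorter than the calculated value and counts as a hit. The forming bond needs the same check, this time against its finished form. Here the structures have C6-C4 measuring 1.56 Å at the product end of the path and C6-C4 measuring 2.44 Å at the transition state. The forecast of 2.25 Å for C6-C4 is 0.19 Å shorter than the calculated value.

How much bonding is present across those two distances? The charges are IAO charges and the bond orders are of Wiberg's kind, in the IAO basis, at B3LYP-D3(BJ)/def2-SVP. The saddle point carries a bond order of 0.27 for C6-C4 at the transition state and a bond order of 0.37 for O5-C1. What of the remaining bonds of the ring? Around it stand a bond order of 1.40 for C8-O5 and a bond order of 1.45 for C1-C7. Beside them stand a bond order of 1.47 for C6-C8 and a bond order of 1.45 for C7-C4.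

Has charge moved on the atoms of the breaking bond? The calculation places -0.34 e on O5 at the reactant end of the path and -0.44 e on O5 at the transition state. The partner atom has -0.04 e on C1 at the reactant end of the path and -0.13 e on C1 at the transition state. The atoms of the forming bond deserve the same comparison. There stand -0.41 e on C6 at the reactant end of the path and -0.33 e on C6 at the transition state, and then -0.14 e on C4 at the reactant end of the path and -0.08 e on C4 at the transition state.

How far has each bond come? C6-C4 stands at 28% of its change in bond order, and O5-C1 stands at 62% of its change in bond order. O5-C1 is further along than C6-C4 at the transition state, and along the path O5-C1 changes before C6-C4. The calculation also assigns a synchronicity of 0.63 at the transition state. On average the two forming and breaking bonds stand at 45% of their change in bond order at the transition state. The blind forecast that the transition state would be central holds: this is a central transition state.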